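The question is which bonds are made and lost in `C[C:8]#[N+:7][N-:1]/[C:3](C)=[N:4]/C1OCCO1>>C[c:8]1[n:7][n:1][c:3](C)[n:4]1C1OCCO1`, and what each molecule on its two sides is.

As drawn, from left to right, this step is a ring closure of an N-imidoyl nitrile imine to a 4H-1,2,4-triazole.

One new bond has to be made, C8-N4, and no pair of atoms bonded in the reactant is parted in the product. Bond orders change as drawn as well. C8-N7, a triple bond in the reactant, drops to a double bond. N1-C3, a single bond in the reactant, rises to a double bond. C3-N4 drops to a single bond.

The reactant is an open chain of five atoms, running from C8 through N7, N1 and C3 to N4. Its nitrile imine unit is C8, N7 and N1, with a formal positive charge on N7 and a formal negative charge on N1. Its imidoyl unit, C3 and N4, is attached at N1. The two ends of the chain, C8 and N4, are the reacting atoms. C8 carries a methyl group. N4 carries a dioxolane ring, bound through the carbon that lies between the two oxygen atoms of that ring.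

The product is a neutral molecule with a five-membered ring of two carbon atoms and three nitrogen atoms, the triazole, and the two formal charges of the reactant are gone.

Each reaction energy is the difference between the reactant and the product, each at its lowest located minimum: what the product side has, less what the reactant side has; a single level serves throughout, B3LYP-D3(BJ)/def2-SVP in the gas phase, for geometries and harmonic frequencies too; the class is one in which one molecule becomes another; each species counts as an ideal gas at 1 atm, 298.15 K.

This step's reaction energy: -52.8 kcal/mol in electronic energy, -47.0 kcal/mol in free energy; the correction is +5.8 kcal/mol.

This correction is made of +1.5 kcal/mol in zero-point energy and thermal enthalpy and +4.3 kcal/mol in the entropy term.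

Taking every class together, over 14,077 computed steps in which one molecule becomes another, none larger than 26 non-hydrogen atoms, around a median of 0.0 kcal/mol, four in five of the corrections lie from -1.7 kcal/mol to +2.8 kcal/mol; where no class is known, nothing is added to the electronic reaction energy; keep a margin of 2.8 kcal/mol.

In this class by itself 33 steps are counted: a median correction of +4.6 kcal/mol, with four in five from +4.1 kcal/mol to +6.1 kcal/mol; the step told here stands inside that range.

To estimate the reaction energy in free energy of a further step of this class, add 4.6 kcal/mol to its electronic reaction energy and allow 1.5 kcal/mol, as far as that range reaches from the median; the two margins come from how far the corrections scatter; the error of the level itself is in neither.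

On this step the coarser rule adds nothing: -52.8 kcal/mol against -47.0 kcal/mol computed, 5.8 kcal/mol apart, outside the coarser rule's margin of 2.8 kcal/mol.

The class's rule, worked likewise: -52.8 kcal/mol plus 4.6 kcal/mol gives -48.2 kcal/mol, 1.2 kcal/mol from the computed -47.0 kcal/mol, inside the class's margin of 1.5 kcal/mol; the nearer estimate is the class's.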